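A: The forecaster could see the structures and the bonds that change, and it could see no number of the calculation. The drawn step is `c1(O)ccc(cc1)NC(c1c[n:7]cc2n1c(nn2)-c1ccc(cc1)O)=O.C[CH2:3][Br:1]>>n1c(n2c(C(=O)Nc3ccc(O)cc3)c[n+:7](cc2n1)[CH2:3]C)-c1ccc(O)cc1.[Br-:1]`.

B: What sort of step is that?

A: The change drawn is a substitution of halide by a pyridine-type nitrogen.

B: Which atoms matter?

A: N7 sits in the six-membered ring of the fused ring system, and C3 is the methylene carbon of the bromoethane, bonded to Br1. N7-C3 forms and C3-Br1 breaks. Two neutral reactants give a cation and a bromide anion.

B: What did the forecaster make of N7?

A: The forecaster judged N7 a weak nucleophile. It reasoned that the fused ring system would be electron-poor and that the carboxamide group would withdraw further electrons. N7 should be open to attack, with only ring hydrogens beside it. The methyl group on C3 should add a small penalty.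

B: And the charges on the two sides?

A: The forecaster reasoned that turning two neutral molecules into a cation and an anion would cost energy. It expected the large ring framework to recover part of this by delocalising the positive charge.

B: What geometry did it picture?

A: It reasoned that a poor nucleophile would need bromide to depart substantially and N7 to come close before charge transfer paid off. It expected a stretched C3-Br1 and a close N7-C3.

B: Now the calculation. What kind of energy are we reading?

A: OrbMol v2 (a neural network potential) produced both energies and geometries. Numbers mean gas-phase electronic energy, counted from the isolated molecules, except where stated.

B: How high is the climb, then?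

A: The computation finds a barrier of 32.4 kcal/mol. The blind forecast of 29.0 kcal/mol for the barrier proved 3.4 kcal/mol too low. The barrier comes from one initial conformer.

B: How far have the two bonds changed at the transition state?

A: Wiberg bond orders and charges were computed with GFN2-xTB. The optimised structure carries N7-C3 with a bond order of 0.43 at the saddle and C3-Br1 with a bond order of 0.43.

B: And N7-C3 in terms of length?

A: The computed geometries give N7-C3 measuring 1.48 Å at the product end and N7-C3 measuring 1.90 Å in the transition state. The forecast of 2.00 Å for N7-C3 turned out 0.10 Å too long.

B: Then C3-Br1.

A: Here the geometries show a C3-Br1 distance of 1.95 Å at the reactant end and C3-Br1 measuring 2.55 Å in the transition structure. The forecast of 2.55 Å for C3-Br1 was right to the printed digit. The potential approximates ωB97M-V with def2-TZVPD.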